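`Fc1ccc([C:9]#[N+:6][O-:7])cc1.FC(F)(F)[C:8]#[CH:1]`

What does one group on C8 do to the transition state of this ring closure? Let us put the trifluoromethyl member on the board: `Fc1ccc([C:9]#[N+:6][O-:7])cc1.FC(F)(F)[C:8]#[CH:1]>>Fc1ccc(-[c:9]2[n:6][o:7][c:8](C(F)(F)F)[cH:1]2)cc1`. Beside it we draw the methyl member: `Fc1ccc([C:9]#[N+:6][O-:7])cc1.C[C:8]#[CH:1]>>C[c:8]1[o:7][n:6][c:9](-c2ccc(F)cc2)[cH:1]1`. The molecule `[O-:7][N+:6]#[C:9]c1ccc(F)cc1` stands in both reactions, and the other molecule carries the varied group. We read the labels slowly. C9-C1 forms, O7-C8 forms, and the atoms C9, N6, O7, C8 and C1 close a ring of five. In both drawings the varied group stands on C8, an atom that gains a bond. C1, the other alkyne carbon, carries a hydrogen. The rest of the two drawings is alike.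

That leaves us with two questions. What does this group do to the barrier? And what does it do at the transition state, at each of the two new bonds?

For the energies we agree that energies are given in electronic energy at ωB97M-V/def2-TZVP//B3LYP-D3(BJ)/def2-SVP in the gas phase and a barrier is counted from the separated molecules, unless something else is named. In the calculation, going from the trifluoromethyl member to the methyl member raises the barrier in electronic energy above the separated molecules at ωB97M-V/def2-TZVP//B3LYP-D3(BJ)/def2-SVP in the gas phase by 2.2 kcal/mol, from 12.6 kcal/mol to 14.8 kcal/mol.

Now we turn to the two transition states. Before we speak of how far a bond has come, we fix one term: by bond order is meant the Wiberg bond order in the IAO basis, at B3LYP-D3(BJ)/def2-SVP. Where do these structures stand on the path? In the calculation, the transition state is early in both members.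

The group stands on C8. Our next question is about the new bond at that carbon: how long is O7-C8 in each structure? In the optimised geometries, O7-C8 at the transition state of the trifluoromethyl member, 2.29 Å, is shorter than that bond at the transition state of the methyl member, 2.40 Å.

Then we look across the forming ring to C9-C1, at the carbon with the hydrogen. The trifluoromethyl member shows lengths of 2.23 Å for C9-C1 and 2.29 Å for O7-C8 at the transition state of the trifluoromethyl member, and the methyl member shows lengths of 2.21 Å for C9-C1 and 2.40 Å for O7-C8 at the transition state of the methyl member. Setting the two structures side by side, we find that the two members are about the same in the C9-C1 distance, the share of its change in bond order that C9-C1 has made and the share of its change in bond order that O7-C8 has made, all at the transition state.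

Where does each reaction end? The trifluoromethyl member has a reaction energy for the trifluoromethyl member of -86.7 kcal/mol in electronic energy between the separate, relaxed molecules of the two sides at ωB97M-V/def2-TZVP//B3LYP-D3(BJ)/def2-SVP in the gas phase. The methyl member has a reaction energy for the methyl member of -85.7 kcal/mol in electronic energy between the separate, relaxed molecules of the two sides at ωB97M-V/def2-TZVP//B3LYP-D3(BJ)/def2-SVP in the gas phase.

We also look at the barriers from the calculation that supplied the geometries, where the barrier in electronic energy above the separated molecules at B3LYP-D3(BJ)/def2-SVP in the gas phase for the trifluoromethyl member, 9.0 kcal/mol, is lower than that for the methyl member, 10.6 kcal/mol.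

Does the O7-C8 distance go along with the barrier in this pair?

In this pair the lower barrier in electronic energy above the separated molecules at ωB97M-V/def2-TZVP//B3LYP-D3(BJ)/def2-SVP in the gas phase goes with the shorter O7-C8 distance at the transition state.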